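How large is the barrier? I turn to the drawing: `c1c(ccc(CC)c1)-n1cc(nn1)C[CH2:7][C:1](=[O:2])[NH:3][c:4]1c2c(cccc2)[nH][c:5]1-c1ccccc1`. The moving part is C1-N3. The step is a turn about the bond from carbon to nitrogen in an N-aryl amide. C1 carries O2 and C7. N3 carries H3 and C4. The origin of energies and geometries is OrbMol v2, a neural network potential. C4 sits in an indole, and its neighbour C5 bears a phenyl ring. The chain through C7 ends at a triazole with an ethylphenyl group on it. H3 and C4 trade places: H3 is on the side of O2 in the first minimum, C4 in the second minimum.

A forecaster saw only the drawing and the motion. It took the start for the less favoured cis amide, with the indolyl ring on the side of the chain, and the end for the ordinary trans form, and it called the step downhill. It reasoned that the phenyl on C5 forces the indole ring out of the amide plane, which presents the ring's face to the chain and softens the clash, while folding of the triazole chain may stabilise the start a little. It therefore trimmed the usual trans preference. For the barrier it began with the cost of breaking the resonance of a simple secondary amide and took some off for the aryl on nitrogen, whose ring can take up the freed lone pair, though the twisted ring gave only partial relief. It counted from the trans side and then subtracted the gap to the higher cis start. At the saddle it saw the partial double bond C1-N3 lost and the axis stretched.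

Now I read the calculation. Counting starts at the starting form, in gas-phase electronic energy, if nothing else is said. I find a 15.0 kcal/mol barrier in electronic energy. The path started from a single starting conformer. On the barrier in electronic energy the forecaster gave 14.5 kcal/mol, which is 0.5 kcal/mol too low. The same saddle point gives a barrier of 21.6 kcal/mol in electronic energy for the way back. I also get 14.6 kcal/mol as the free energy of activation at 298 K (low modes treated after Grimme).

I stay with the energies. The end lies 6.6 kcal/mol below the start in electronic energy. The free energy of the step at 298 K comes to -5.1 kcal/mol. The guess for the end minus the start in electronic energy, -2.5 kcal/mol, turned out 4.1 kcal/mol too high. I keep one thing in mind here. The potential was trained to match ωB97M-V with def2-TZVPD.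

Then I go to the atoms. C1-N3 is 1.38 Å in the first minimum, 1.45 Å at the transition state and 1.37 Å in the second minimum. For the axis at the saddle point the guess was 1.44 Å, 0.01 Å too short. In the first minimum the angle sum at N3 is 359°, at the transition state about 330°, in the second minimum 356°. The dihedral angle O2-C1-N3-H3 passes from about -5° through 65° at the transition state to about 170°. The torsion angle O2-C1-N3-C4 is about -175° in the first minimum, -57° in the transition state and about 15° in the second minimum. At the saddle point H3 and C4 straddle the carbonyl plane and lean toward O2.

I check the neighbours last. C1-O2 reads 1.20 Å at the transition state, against 1.21 Å in the first minimum and 1.21 Å in the second minimum. C1-C7 is 1.52 Å in the first minimum, 1.50 Å at the transition state and 1.51 Å in the second minimum. The tilt about N3-C4, counted from flat, reads about 90° at the saddle point, against about 65° in the first minimum and about 55° in the second minimum. A turn about C7-C1 comes with the motion. Only one of the two ways over the top was calculated.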